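`C[C:7]#[N+:3][O-:2].c1ccc([C:8](c2ccccc2)=[S:4])cc1`

The ring to keep in view is made of five atoms, C7, N3, O2, C8 and S4, drawn from the two molecules here: `C[C:7]#[N+:3][O-:2].c1ccc([C:8](c2ccccc2)=[S:4])cc1>>C[C:7]1=[N:3][O:2][C:8](c2ccccc2)(c2ccccc2)[S:4]1`. One partner is acetonitrile oxide, a chain of three reacting atoms with C7 triple-bonded to N3, a formal positive charge on N3 and a formal negative charge on O2. Its one substituent is a methyl group on C7. The other partner is thiobenzophenone, where C8 is double-bonded to S4 and carries two phenyl groups directly. O2 is bonded to N3 alone and S4 to C8 alone, and both are terminal atoms in the drawing. Neither N3, O2 nor S4 has a substituent of its own. Two bonds form: C7-S4, from the methyl-bearing end of the chain to the sulfur, and O2-C8, from the oxygen end to the carbon holding the phenyl groups. In the same step C7-N3 drops to a double bond and S4-C8 drops to a single bond. What is new in the product is a neutral five-membered ring: C8 is now a saturated carbon with oxygen and sulfur on it, and C7 is bonded to sulfur and doubly to nitrogen. 34 reactions that we have computed ourselves make up a card (a summary in numbers, counted over reactions of one class) of this reaction's class: each is, as drawn, a 1,3-dipolar cycloaddition of a nitrile oxide to a thiocarbonyl group; they all pair a nitrile oxide with a thioaldehyde whose thioformyl group stands on a saturated carbon or an aromatic ring, or a thioketone; each holds 11 to 21 non-hydrogen atoms in all. Measured from the separated molecules, every barrier here is an electronic energy at ωB97M-V/def2-TZVP//B3LYP-D3(BJ)/def2-SVP in the gas phase. The card's barriers: median 3.5 kcal/mol; eight in ten from 1.7 kcal/mol to 5.5 kcal/mol. On its own members, one left out at a time, the card's estimate errs by 1.2 kcal/mol on the mean and stays within two kcal/mol for 79% of them. The card's estimate for this reaction, made without it, comes to 3.5 kcal/mol. This reaction's barrier from the calculation itself is 5.5 kcal/mol. Of the card's barriers eight in ten fill a range, and this one lies at its upper edge, within 0.1 kcal/mol of that end. The estimate came out 2.0 kcal/mol too low, a miss larger than the card's mean error of 1.2 kcal/mol. At the saddle point, C7-S4 measures 2.35 Å to 2.49 Å in eight of ten of the card's reactions, 2.43 Å by the card's estimate and 2.35 Å in the calculation; O2-C8 measures 2.34 Å to 2.57 Å in eight of ten of the card's reactions, 2.47 Å by the card's estimate and 2.49 Å in the calculation.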